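Which bonds change in this step, and what can we read from each side of the arrow?

Let us start from the structures as drawn: `COC(=O)CC(C)(C)[CH:7]=[O+:8][BH3-:1]>>COC(=O)CC(C)(C)[CH2:7][O:8][BH2:1]`.

As drawn, from left to right, this step is a hydride shift from boron to carbon in the Lewis adduct of a borane and a carbonyl compound.

One molecule stands on each side of the arrow. On the left, `[BH3-:1][O+:8]=[CH:7]C(C)(C)CC(=O)OC` is an aldehyde whose carbonyl oxygen, O8, carries a boron unit: B1 holds three hydrogens, H1 among them. As drawn, O8 bears a formal positive charge and B1 a formal negative charge. C7 is the aldehyde carbon, with one hydrogen of its own, and it is attached to a carbon bearing two methyl groups; a methylene group links that carbon to a methyl ester. On the right, `[BH2:1][O:8][CH2:7]C(C)(C)CC(=O)OC` is neutral, its atoms free of formal charge. The former H1 now stands on C7: H1-C7 is the new bond, and C7 carries two hydrogens. B1-H1 is lost, and B1 keeps two hydrogens. C7-O8 drops to a single bond, and O8 now links C7 and B1 through two single bonds. Counting attached atoms, C7 goes from three to four, and B1 goes from four to three.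

In this class one molecule becomes another; each reaction energy is the difference between the reactant and the product, each at its lowest located minimum: what the product side has, less what the reactant side has; the level is B3LYP-D3(BJ)/def2-SVP in the gas phase, for geometries and harmonic frequencies too; 298.15 K, every species an ideal gas at 1 atm. In electronic energy the reaction energy is -37.6 kcal/mol, in free energy -32.7 kcal/mol: this step's correction comes to +4.9 kcal/mol. Of this correction +2.6 kcal/mol is zero-point energy and thermal enthalpy and +2.3 kcal/mol the entropy term. Taking every class together, over 14,077 computed steps in which one molecule becomes another, none larger than 26 non-hydrogen atoms, the median correction is 0.0 kcal/mol, four in five from -1.7 kcal/mol to +2.8 kcal/mol; for any such step of a class not counted here the electronic reaction energy stands as the estimate; margin 2.8 kcal/mol. Among 253 counted steps of this class the median correction is +2.8 kcal/mol; +1.7 kcal/mol to +3.7 kcal/mol holds four in five; the step told here stands over that range. Knowing the class sharpens the estimate: add 2.8 kcal/mol to the electronic reaction energy of a further step to reach the one in free energy, margin 1.1 kcal/mol, that range's farthest reach from its median; what the margin covers is the correction's spread, not the error of a reaction energy. Here the rule by the count of molecules leaves -37.6 kcal/mol as it stands, and the calculation gives -32.7 kcal/mol: a gap of 4.9 kcal/mol, outside that rule's margin of 2.8 kcal/mol. The class's rule on this step: -37.6 kcal/mol plus 2.8 kcal/mol gives -34.8 kcal/mol, 2.1 kcal/mol from the computed -32.7 kcal/mol, outside the class's margin of 1.1 kcal/mol; on this step the class's rule is the closer of the two.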